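We begin with the ring of six atoms in which the bonds change, and we draw the whole step beside it: `N#C[C:6]1=[CH:8]CC[CH:2]=[CH:5]1.C[C:9]#[C:7]C=O>>C[C:9]1=[C:7](C=O)[C@@H:8]2CC[C@H:2]1[CH:5]=[C:6]2C#N`. Going round the ring we pass C8, C6, C5, C2, C9 and C7. The cyano group stands on C6, the aldehyde group on C7 and the methyl group on C9. The two methylene carbons that link C8 to C2 stand outside the ring of reacting atoms. Two bonds form, C8-C7 and C2-C9. C8-C6 drops to a single bond. C5-C2 drops to a single bond as well. C6-C5 rises to a double bond. C7-C9 is drawn triple on the left and double on the right.

As drawn, from left to right, this step is a Diels-Alder reaction with an alkyne as the dienophile. Turning an acyl group about its bond to the alkyne carbon can give more than one saddle point, and only one of them is given here, so its barrier is not shown to be the lowest; a check of eight reactions of amide, aldehyde, trifluoromethyl ketone and diester alkynes (b3lyp-d3bj with def2-svp, up to five starts each) found two to four, the two lowest about the same in height on six, close on two.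

Some questions now stand on the board. How high is the barrier of this saddle point? From where do we count it? How far does the number move when the level changes on unchanged geometries?

Let us fix the convention before any energy: what follows is electronic energy at ωB97M-V/def2-TZVP on geometries from B3LYP-D3(BJ)/def2-SVP in the gas phase, with each barrier counted from the separated molecules, wherever nothing else is named. With that settled, the saddle point of our step stands at a 19.3 kcal/mol barrier above the separated molecules, in electronic energy at ωB97M-V/def2-TZVP//B3LYP-D3(BJ)/def2-SVP in the gas phase.

At the reactant end of the path the two partners sit together in a minimum of their own, and our second count, from there, gives a 26.5 kcal/mol barrier above the complex of the two partners, in electronic energy at ωB97M-V/def2-TZVP//B3LYP-D3(BJ)/def2-SVP in the gas phase. How far apart do the two zeros lie at the level of the geometries themselves? Counted from the complex of the two partners the barrier in electronic energy at B3LYP-D3(BJ)/def2-SVP in the gas phase is 9.8 kcal/mol higher than counted from the separated molecules. The depth of the complex is no sharp number here: in a double-zeta basis close partners borrow each other's basis functions, and that lowers both the complex and the transition state by a few kcal/mol against the separated molecules.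

We now leave the geometries alone, and on the geometries optimised at B3LYP-D3(BJ)/def2-SVP, the saddle point's and those of the minima on both sides, the barrier in electronic energy above the separated molecules in the gas phase comes to 12.8 kcal/mol at B3LYP-D3(BJ)/def2-SVP, 22.7 kcal/mol at B3LYP/6-31G(d), 11.9 kcal/mol at B3LYP-D3(BJ)/6-31G(d) and 19.3 kcal/mol at ωB97M-V/def2-TZVP. Now we take the shifts one at a time. With B3LYP-D3(BJ)/def2-SVP as the reference, B3LYP/6-31G(d)//B3LYP-D3(BJ)/def2-SVP gives a barrier, counted from the separated molecules, that is 9.9 kcal/mol higher, in electronic energy in the gas phase. The next comparison keeps the same reference. With B3LYP-D3(BJ)/def2-SVP as the reference, B3LYP-D3(BJ)/6-31G(d)//B3LYP-D3(BJ)/def2-SVP moves the barrier, counted from the separated molecules, by no more than 0.9 kcal/mol, in electronic energy in the gas phase: the two values count as about the same.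

Where does the step lead? The drawn end of the path is `CC1=C(C=O)[C@@H]2CC[C@H]1C=C2C#N`. The step has a reaction energy of -47.3 kcal/mol between the minima at the two ends of the path, in electronic energy at B3LYP-D3(BJ)/def2-SVP in the gas phase. The step shows a reaction energy of -48.6 kcal/mol between the minima at the two ends of the path, in electronic energy at ωB97M-V/def2-TZVP//B3LYP-D3(BJ)/def2-SVP in the gas phase.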